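Start with what is drawn: `Cc1nc(sc1)CNC(c1ccc(cc1)N(Cc1ccc2nc(nc(c2c1)O)C)C[C:1]#[CH:5])=O.C1CCCC([N:4]=[N+:7]=[N-:8])C1>>C1CCCCC1[n:4]1[n:7][n:8][cH:5][c:1]1CN(c1ccc(C(NCc2nc(C)cs2)=O)cc1)Cc1cc2c(O)nc(C)nc2cc1`. This is a cycloaddition of an azide to a terminal alkyne that gives the 1,5-triazole. In the substrate, C1 and C5 are the two alkyne carbons. C5 carries the one hydrogen, and C1 carries the methylene arm to the aniline nitrogen. In the azide, N4 carries the cyclohexyl ring, N7 is the central nitrogen and N8 the terminal one. Two bonds form, C5-N8 and C1-N4. The product holds a new five-membered ring.

What can be said about the cost of this step from the drawing? The forecaster saw the structures, the bonds that change, the method and what was asked, but no number. The forecaster reasoned that the alkyne would not be activated, since the methylene group would insulate it from the aniline nitrogen and from the arene. The forecaster judged that bending the azide and the alkyne would be the chief cost. The forecaster reasoned that in the gas phase the partners would gain energy from weak contacts. It expected that gain to add to the barrier. The forecaster argued that bringing the cyclohexyl group alongside the substituted alkyne carbon would add a further small penalty.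

How long should the two forming bonds be at the saddle point? The forecaster expected both to be long. The forecaster reasoned that N8 would meet a bare terminal carbon, so C5-N8 should be the shorter contact. The forecaster pictured C1-N4 as joining two substituted centres with the cyclohexyl group pressing against the methylene arm, and it expected that contact to be the longer one.

Those are reasons; what do the numbers say? OrbMol v2 (a neural network potential) supplied the geometries and energies. The potential was trained to match ωB97M-V/def2-TZVPD. Geometries and energies both carry a correction from a small network trained on like steps at the potential's target DFT level. Counting starts at the two partners' complex, with gas-phase electronic energy.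

How high does the barrier lie, then? This step has a barrier that comes to 25.9 kcal/mol, and the blind guess of 23.0 kcal/mol for the barrier came out 2.9 kcal/mol too low. The balance of the whole step is an energy change of -67.4 kcal/mol from the first minimum to the last. The start is one located arrangement of the partners, in one conformer, which need not be the lowest.

Next comes the geometry, and a sceptic wants the meaning of each quantity fixed beforehand. Bond orders (Wiberg) and charges are from GFN2-xTB. What do the bonds of the two reacting groups look like at the transition state? The alkyne carbons show a C5-C1 bond order of 2.57 at the saddle point. The azide chain has an N4-N7 bond order of 1.48 and an N7-N8 bond order of 2.06.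

What about the two new bonds, and what yardstick is there for them? The finished ring supplies one, with a C5-N8 separation of 1.35 Å at the end of the path and C1-N4 measuring 1.36 Å at the product end. For the contact at the terminal carbon, the optimised structure shows a C5-N8 bond order of 0.30 in the transition state and C5-N8 measuring 2.10 Å in the transition structure. The guess of 2.03 Å for C5-N8 turned out 0.07 Å too short. At the substituted carbon, the same structure has a C1-N4 bond order of 0.25 and C1-N4 measuring 2.16 Å at the saddle point. The forecast of 2.24 Å for C1-N4 came out 0.08 Å too long.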